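Start with the groups on the reacting atoms, and read them off the reaction as drawn: `C[Si](C)(C)[CH:8]=[N+:9]=[N-:2].C[C:5]1=[CH:1]C1>>C[Si](C)(C)[C@@H:8]1[N:9]=[N:2][C@H:1]2C[C@@:5]12C`. As drawn, from left to right, this step is a 1,3-dipolar cycloaddition of a diazo compound to an alkene.

What is the molecule on the left? It is trimethylsilyldiazomethane. Its carbon, C8, carries one hydrogen and a trimethylsilyl group, with the silicon bonded directly to C8. You then read along a chain of three atoms: C8 is double-bonded to N9, and N9 is double-bonded to N2. The drawing places a formal positive charge on N9, the central atom, and a formal negative charge on N2, the terminal atom.

And the molecule on the right? It is methylcyclopropene, a three-membered carbon ring with a double bond between C5 and C1. C5 carries the methyl group, C1 carries a hydrogen, and both are bonded to the ring's methylene carbon. The two ends of this double bond therefore carry different groups, and you can see from the labels which end goes where.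

Which atoms pair up? The silyl-bearing carbon meets the methyl-bearing carbon, and the terminal nitrogen meets the carbon that bears the hydrogen. Two bonds form: C8-C5 and N2-C1. C8-N9 drops to a single bond, and C5-C1 drops to a single bond. The bond between N9 and N2 is drawn double on both sides of the arrow. No atom is lost: every atom of both molecules is present in the product.

What is new in the product? A five-membered ring of C8, N9, N2, C1 and C5 has appeared, and it shares C5 and C1 with the three-membered ring. C8 now bears the silyl group, a hydrogen, N9 and C5, while C5 keeps its methyl group and gains C8 as a neighbour. The product carries no formal charges, and the drawing specifies the configuration at C8, C1 and C5.

In this class two molecules meet at the saddle point; level, geometries and harmonic frequencies: B3LYP-D3(BJ)/def2-SVP; ideal gases, 298.15 K, 1 atm each; barriers count from the separated molecules. The Gibbs free energy of activation is the electronic barrier plus the changes in zero-point energy and thermal enthalpy, plus the entropy term, which is minus the temperature times the change in entropy. A correction of +14.7 kcal/mol leads from 10.7 kcal/mol in electronic energy to 25.4 kcal/mol in free energy. By itself the entropy term is +14.2 kcal/mol: two molecules that moved freely are one unit at the saddle point, and that motion is now vibration. 641 reactions of the class are counted: their median correction is +14.4 kcal/mol, and four of five run from +13.4 kcal/mol to +15.5 kcal/mol; here it lies inside that range. What to try on a further reaction of the class: add 14.4 kcal/mol, allow a margin of 1.1 kcal/mol; at least four cases in five stayed inside that. This reaction's own sum, 25.1 kcal/mol, misses the computed 25.4 kcal/mol by 0.3 kcal/mol: inside the margin.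

How often such an estimate holds was counted on some computed cases of the class; for further cases it may hold less often.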